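Which bonds have to change in `Clc1cccc(/[CH:2]=[CH:8]/[CH2:4][B:1]2OCCO2)c1>>Clc1cccc([C@@H:2]([CH:8]=[CH2:4])[B:1]2OCCO2)c1`? B1-C2 forms and B1-C4 breaks. As drawn, C4-C8 rises to a double bond and C8-C2 drops to a single bond. The chlorophenyl group stays on C2 on both sides of the arrow. The step drawn here, read from left to right, is a 1,3-borotropic shift of an allylboron compound.

What has to be known before anyone quotes a barrier for this step? How high is the saddle point? In which kind of energy is that height stated? Does another level of theory on the same geometries move it? Does a surrounding continuum move it? And where does the path end?

Every answer needs a convention. The level is ωB97M-V/def2-TZVP//B3LYP-D3(BJ)/def2-SVP in the gas phase and the energies are given in electronic energy, unless something else is named; a barrier is counted from the reactant at its lowest located minimum. How high, then, is the saddle point? The calculation finds a barrier of 40.4 kcal/mol in electronic energy above the reactant at its lowest located minimum at ωB97M-V/def2-TZVP//B3LYP-D3(BJ)/def2-SVP in the gas phase.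

A sceptic asks next what the bare electronic number leaves out. What happens once the zero-point vibrations enter? The computed figure is a barrier of 39.4 kcal/mol in electronic energy with zero-point energy above the reactant at its lowest located minimum at ωB97M-V/def2-TZVP//B3LYP-D3(BJ)/def2-SVP in the gas phase. And with thermal terms? The step then shows a barrier of 38.8 kcal/mol in enthalpy above the reactant at its lowest located minimum at ωB97M-V/def2-TZVP//B3LYP-D3(BJ)/def2-SVP in the gas phase. What does free energy make of the same saddle point? Its harmonic form comes to a barrier of 42.3 kcal/mol in free energy (harmonic, 1 atm) above the reactant at its lowest located minimum at ωB97M-V/def2-TZVP//B3LYP-D3(BJ)/def2-SVP in the gas phase. A change of standard state brings a barrier of 42.3 kcal/mol in free energy (harmonic, 1 M) above the reactant at its lowest located minimum at ωB97M-V/def2-TZVP//B3LYP-D3(BJ)/def2-SVP in the gas phase.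

The soft vibrations call for a further question. The treatment of low modes after Grimme gives each vibration an entropy between that of a harmonic oscillator and that of a free rotor, the softer the vibration the closer to the rotor, while zero-point energy and enthalpy stay harmonic. With that treatment the calculation arrives at a barrier of 40.9 kcal/mol in free energy (low modes after Grimme, 1 atm) above the reactant at its lowest located minimum at ωB97M-V/def2-TZVP//B3LYP-D3(BJ)/def2-SVP in the gas phase. The other standard state brings a barrier of 40.9 kcal/mol in free energy (low modes after Grimme, 1 M) above the reactant at its lowest located minimum at ωB97M-V/def2-TZVP//B3LYP-D3(BJ)/def2-SVP in the gas phase.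

What do other levels give on the same geometries? The barrier in electronic energy above the reactant at its lowest located minimum in the gas phase, always with the saddle point and the minima on both sides as optimised at B3LYP-D3(BJ)/def2-SVP, comes to 41.9 kcal/mol at B3LYP-D3(BJ)/def2-SVP, 45.5 kcal/mol at B3LYP/6-31G(d), 38.9 kcal/mol at M06-2X/def2-TZVP, 41.4 kcal/mol at ωB97X-D/def2-TZVP and 40.4 kcal/mol at ωB97M-V/def2-TZVP. How does each stand against the level of the geometries themselves? In one case, set against B3LYP-D3(BJ)/def2-SVP, B3LYP/6-31G(d)//B3LYP-D3(BJ)/def2-SVP raises the barrier, counted from the reactant at its lowest located minimum, by 3.6 kcal/mol, both in electronic energy in the gas phase. In another, set against B3LYP-D3(BJ)/def2-SVP, M06-2X/def2-TZVP//B3LYP-D3(BJ)/def2-SVP lowers the barrier, counted from the reactant at its lowest located minimum, by 3.0 kcal/mol, both in electronic energy in the gas phase. In the third, set against B3LYP-D3(BJ)/def2-SVP, ωB97X-D/def2-TZVP//B3LYP-D3(BJ)/def2-SVP moves the barrier, counted from the reactant at its lowest located minimum, by 0.5 kcal/mol, which counts as about the same, both in electronic energy in the gas phase.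

What remains is the surroundings: how does a continuum around the molecule move the barrier? The calculation holds four cases. To begin with, going from the gas phase to a conductor-like polarizable continuum model of acetonitrile at B3LYP-D3(BJ)/def2-SVP, in electronic energy, moves the barrier, counted from the reactant at its lowest located minimum, by 0.1 kcal/mol, which counts as about the same. Next, going from the gas phase to the SMD (solvation model based on density) continuum model of acetonitrile at B3LYP-D3(BJ)/def2-SVP, in electronic energy, moves the barrier, counted from the reactant at its lowest located minimum, by 0.6 kcal/mol, which counts as about the same. For the other solvent, going from the gas phase to a conductor-like polarizable continuum model of toluene at B3LYP-D3(BJ)/def2-SVP, in electronic energy, moves the barrier, counted from the reactant at its lowest located minimum, by 0.0 kcal/mol, which counts as about the same. Finally, going from the gas phase to the SMD (solvation model based on density) continuum model of toluene at B3LYP-D3(BJ)/def2-SVP, in electronic energy, moves the barrier, counted from the reactant at its lowest located minimum, by 0.5 kcal/mol, which counts as about the same.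

Where does the step lead? The path has a 5.9 kcal/mol reaction energy in electronic energy between the minima at the two ends of the path at B3LYP-D3(BJ)/def2-SVP in the gas phase. It also has a 4.2 kcal/mol reaction energy in electronic energy between the minima at the two ends of the path at ωB97M-V/def2-TZVP//B3LYP-D3(BJ)/def2-SVP in the gas phase.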